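I read the groups off the drawing: `C=[C:2](C)[CH:1](O)[NH:3][CH:6]=[O:5]>>[O+:5]#[C-:6].[H]/[N:3]=[CH:1]/O.C=[CH:2]C`. C1 carries a hydroxyl group. C1 is also joined to N3 and to C2. C2 carries a methyl group and a methylene end. N3 carries a formyl group: C6 double-bonded to O5, with H6 on C6.

I count the changes. One bond forms: C2-H6. Three break: C6-H6, C1-C2 and N3-C6. C1-N3 gains double-bond character, and C6-O5 goes from a double to a triple bond. C6 and O5 leave as carbon monoxide. C2 leaves with H6 as propene. What stays is `[H]/[N:3]=[CH:1]/O`. I commit to that count: three pieces from one molecule. The transition state has a five-membered ring of C2, C1, N3, C6 and H6. C6-O5 lies outside it.

What would one expect from this? The forecaster pictured H6 handed from C6 to C2 through that tight ring. It reasoned that a strong formyl carbon-hydrogen bond and an unactivated C1-C2 bond would have to break at once. It concluded that the barrier should lie above the range of ordinary pericyclic steps. The substituents would lower that cost only modestly. The forecaster thought that the electrons of C1-C2 would flow toward C2 as H6 arrived. C1-C2 should therefore break with the transfer of H6. It expected N3-C6 to break later than C1-C2 because the acyl fragment could become carbon monoxide only once H6 had left C6. The path should then run in two stages through a single saddle. The transition state should be late, with H6 largely transferred and C1-C2 mostly broken.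

Now I walk the path. Energies are given in electronic energy at B3LYP-D3(BJ)/def2-SVP in the gas phase, unless something else is named, and a barrier is counted from the minimum at the reactant end of the path. The bond orders are of Wiberg's kind, in the IAO basis.

Where does the transition state lie? The transition state comes at 36% of the stretch of the path in which the bonds change. The blind forecast that the transition state would be late does not hold: judged by how far the bond changes have come, the transition state is central.

I look at H6 there, with C6 and C2 on either side. 36% into the stretch of the path in which the bonds change, the electronic energy at B3LYP-D3(BJ)/def2-SVP in the gas phase stands at 80.8 kcal/mol above the minimum at the reactant end of the path; C2-H6 is 1.22 Å long (bond order 0.61), C6-H6 is 1.62 Å long (0.28), C1-C2 is 2.07 Å long (0.40), N3-C6 is 1.61 Å long (0.79). The climb to this saddle comes out as a barrier of 80.8 kcal/mol in electronic energy above the minimum at the reactant end of the path at B3LYP-D3(BJ)/def2-SVP in the gas phase. Beside it stands a barrier of 85.8 kcal/mol in electronic energy above the minimum at the reactant end of the path at ωB97M-V/def2-TZVP//B3LYP-D3(BJ)/def2-SVP in the gas phase. On the height, the blind forecast of 52.0 kcal/mol for the barrier in electronic energy above the minimum at the reactant end of the path at B3LYP-D3(BJ)/def2-SVP in the gas phase lies 28.8 kcal/mol under the calculated value.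

Do the bonds change together or one after the other? C2-H6 reaches half of its change at 30% of the stretch of the path in which the bonds change, and C6-H6 reaches half of its change at 30% of that stretch. C1-C2 reaches half of its change at 32% of that stretch, and N3-C6 reaches half of its change at 46% of that stretch. The blind forecast that the path would run in two stages does not hold: along the path the bonds change in one stage. As to the sequence, the forecast that C1-C2 would change before N3-C6 along the path has the numbers leaning for it: they put C1-C2 ahead, though not by enough on every measure for a firm call.

I turn back to C1-C2 and N3-C6. 99% into the stretch of the path in which the bonds change, the electronic energy at B3LYP-D3(BJ)/def2-SVP in the gas phase stands at 40.5 kcal/mol above the minimum at the reactant end of the path; C2-H6 is 1.08 Å long (bond order 0.89), C6-H6 is 2.07 Å long (0.04), C1-C2 is 2.66 Å long (0.02), N3-C6 is 2.30 Å long (0.14). At 99% of that stretch the path is not yet at its end: the energy there lies 16.0 kcal/mol above the minimum at the product end of the path. The calculation gives a 24.5 kcal/mol reaction energy in electronic energy between the minima at the two ends of the path at B3LYP-D3(BJ)/def2-SVP in the gas phase.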